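Bonds to make in `O=C1CC[N+:3](=[CH2:8])[N-:7]1.COC(=O)C[C:6]#[CH:5]>>COC(=O)C[C:6]1=[CH:5][CH2:8][N:3]2CCC(=O)[N:7]21`: C8-C5 forms and N7-C6 forms. Nothing is drawn as breaking outright. C8-N3 drops to a single bond, and C5-C6 is drawn triple on the left and double on the right.

One partner is `[CH2:8]=[N+:3]1CCC(=O)[N-:7]1`: a five-membered ring with one carbonyl group, two methylene groups and two adjacent nitrogens, plus an exocyclic methylene on one of those nitrogens. In the labels, N3 carries the formal plus charge and the double bond to C8, and N7 carries the formal minus charge and sits next to the carbonyl carbon. N3 and N7 are bonded to each other. The other partner, `[CH:5]#[C:6]CC(=O)OC`, is a terminal alkyne: C5 carries the hydrogen, and C6 is joined to a methylene group, which is joined to the methyl ester group. C8 pairs with the terminal C5, and N7 pairs with the inner C6, so a new ring closes through N3. The product `COC(=O)CC1=CCN2CCC(=O)N12` has two five-membered rings sharing a nitrogen-nitrogen bond. The ester group and the ring carbonyl group take no part in the bonds drawn as changing.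

The step drawn here, read from left to right, is a 1,3-dipolar cycloaddition of an azomethine imine to an alkyne.

What stays open is how the energy and the bonds behave along the path. Conventions come ahead of any number. For these notes, here the level is B3LYP-D3(BJ)/def2-SVP in the gas phase, energies are told in electronic energy and a barrier is measured from the complex of the two partners, save where something else is named. Likewise, the bond orders are of Wiberg's kind, in the IAO basis and the charges are IAO charges.

Look at C8-C5 and N7-C6: 24% of the way along the stretch of the path in which the bonds change, the electronic energy at B3LYP-D3(BJ)/def2-SVP in the gas phase lies 12.5 kcal/mol above the complex of the two partners; C8-C5 measures 2.24 Å (bond order 0.25), N7-C6 measures 2.47 Å (0.15).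

How high is the climb? The calculation finds a barrier of 13.4 kcal/mol in electronic energy above the complex of the two partners at B3LYP-D3(BJ)/def2-SVP in the gas phase. Beside it stands a barrier of 16.3 kcal/mol in electronic energy above the complex of the two partners at ωB97M-V/def2-TZVP//B3LYP-D3(BJ)/def2-SVP in the gas phase.

Where does the transition state lie? 33% of the stretch of the path in which the bonds change lies before the transition state. And in bond order? At the transition state the two forming bonds stand, on average, at 29% of their change in bond order; under 40% counts as early and over 60% as late, so it is early; the per cent of the stretch measures something else, the place on the way.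

Do C8-C5 and N7-C6 change together or one after the other? Along the path C8-C5 changes before N7-C6. C8-C5 is half changed at 40% of the stretch of the path in which the bonds change; N7-C6 is half changed at 62% of that stretch. The path has a single stage.

Now C8-C5 and N7-C6 once more: 97% of the way along the stretch of the path in which the bonds change, the electronic energy at B3LYP-D3(BJ)/def2-SVP in the gas phase lies 37.1 kcal/mol below the complex of the two partners; C8-C5 measures 1.53 Å (bond order 1.00), N7-C6 measures 1.54 Å (0.96). At 97% of that stretch the path is not yet at its end: the energy there lies 12.1 kcal/mol above the minimum at the product end of the path. For the whole step, the calculation gives a reaction energy that comes to -49.2 kcal/mol in electronic energy between the minima at the two ends of the path at B3LYP-D3(BJ)/def2-SVP in the gas phase.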